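In `C[c:3]1[n:10][n:5][cH:4][n:6][n:2]1.CO[C:8]#[C:1]C>>CO[C:8]1=[C:1](C)[C@@H:4]2[N:5]=[N:10][C@@:3]1(C)[N:2]=[N:6]2`, C3-C8 and C4-C1 have to be made, and no bond has to be broken outright. The step drawn here, read from left to right, is a Diels-Alder reaction of an azine with an alkyne. The left side holds two molecules. `C[c:3]1[n:10][n:5][cH:4][n:6][n:2]1` is a six-membered ring of four nitrogens and two carbons, with a methyl group on one carbon and a hydrogen on the other. Going round the ring from C3, the atoms run N10, N5, C4, N6, N2; C3 carries the methyl group and C4 the hydrogen. `C[C:1]#[C:8]OC` is an alkyne with a methoxy group on one end of its triple bond and a methyl group on the other: C8 carries the methoxy group and C1 the methyl group. The right side holds one molecule, `CO[C:8]1=[C:1](C)[C@H:4]2[N:6]=[N:2][C@:3]1(C)[N:10]=[N:5]2`, a bicycle in which C3 and C4 are the bridgeheads, linked by three bridges of two atoms each: C8 and C1, N2 and N6, N10 and N5. The triple bond C8-C1 drops to a double bond. C3-N2, C3-N10, N6-C4 and N5-C4 each drop to a single bond. N2-N6 and N10-N5 each rise to a double bond. Both levels are run on one set of geometries, from B3LYP-D3(BJ)/def2-SVP; the comparison is of electronic energies in the gas phase; a reaction energy is the difference between the separate, relaxed molecules of the two sides. The reaction energy of this step is -33.4 kcal/mol at B3LYP/def2-SVP, -43.2 kcal/mol at B3LYP-D3(BJ)/def2-SVP, a shift of -9.8 kcal/mol. For this class (182 counted steps), the shift has its median at -8.8 kcal/mol; -11.0 kcal/mol to -6.9 kcal/mol holds eight of ten; this step, one of those counted, lies inside that span. With a further step of this class in hand, take 8.8 kcal/mol off the value at B3LYP/def2-SVP, and the result estimates that step's reaction energy at B3LYP-D3(BJ)/def2-SVP, usually to within 2.2 kcal/mol, that span's farthest reach from its median; the margin is on the shift between the two levels alone, not on how accurate either level is. Applied to this step, the rule turns -33.4 kcal/mol into -42.2 kcal/mol (less 8.8 kcal/mol); at B3LYP-D3(BJ)/def2-SVP the calculation gives -43.2 kcal/mol; the difference, 1.0 kcal/mol, is inside the margin; if the 8.8 kcal/mol is left out, the gap comes to 9.8 kcal/mol.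

How often such an estimate holds was counted on some computed cases of the class; for further cases it may hold less often.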